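`C[BH-:3](C)[O+:6]=[C:9](C)c1ccc(Cl)cc1`

The drawing comes first. B3 carries two methyl groups and H3, and O6 is its fourth neighbour, so boron has four substituents on the left and bears a formal negative charge. O6 joins B3 to C9 and bears the formal positive charge, with a double bond drawn to C9. C9 carries a methyl group and an aryl ring, and that ring has a chlorine atom opposite its point of attachment. On the left, C9 has three neighbours and no hydrogen. The reaction as drawn is `C[BH-:3](C)[O+:6]=[C:9](C)c1ccc(Cl)cc1>>C[B:3](C)[O:6][C@H:9](C)c1ccc(Cl)cc1`. The step drawn here, read from left to right, is a hydride shift from boron to carbon in the Lewis adduct of a borane and a carbonyl compound.

Read from the two structures, H3-C9 forms and B3-H3 breaks, so H3 moves from boron to carbon. The C9-O6 bond drops to a single bond, and both formal charges are gone on the right. O6 stays bonded to B3 and to C9 on both sides of the arrow. On the right, B3 has three neighbours: its two methyl groups and O6. C9 has four different neighbours there, and it is drawn as a stereocentre with one configuration. The aryl ring and the methyl groups stand on both sides unchanged.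

Energies and distances lie beyond the drawings and come from the calculation. What follows is electronic energy at B3LYP-D3(BJ)/def2-SVP in the gas phase wherever nothing else is named, with each barrier counted from the minimum at the reactant end of the path. Bond orders are Wiberg bond orders in the IAO basis.

The atom to follow along the path is H3, and the two bonds to watch are B3-H3 and H3-C9. 4% into the stretch of the path in which the bonds change, the electronic energy at B3LYP-D3(BJ)/def2-SVP in the gas phase stands at 12.4 kcal/mol above the minimum at the reactant end of the path; H3-C9 is 2.08 Å long (bond order 0.05), B3-H3 is 1.25 Å long (0.85).

Where does the transition state lie? The transition state lies at 16% of the stretch of the path in which the bonds change.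

How high does the path go? The calculation finds a barrier in electronic energy above the minimum at the reactant end of the path at B3LYP-D3(BJ)/def2-SVP in the gas phase that comes to 13.0 kcal/mol. Beside it stands a barrier in electronic energy above the minimum at the reactant end of the path at ωB97M-V/def2-TZVP//B3LYP-D3(BJ)/def2-SVP in the gas phase that comes to 11.6 kcal/mol.

How far have the bond changes come at that transition state? Judged by how far the bond changes have come at the transition state, 14% on average (under 40% early, over 60% late), the transition state is early; the per cent of the stretch says where it lies on the way, which is another measure. The path has a single stage.

The next place on the path to read concerns H3 and its bonds to C9 and to B3. 76% into the stretch of the path in which the bonds change, the electronic energy at B3LYP-D3(BJ)/def2-SVP in the gas phase stands at 11.9 kcal/mol below the minimum at the reactant end of the path; H3-C9 is 1.14 Å long (bond order 0.80), B3-H3 is 1.80 Å long (0.09). At 76% of that stretch the path is not yet at its end: the energy there lies 25.2 kcal/mol above the minimum at the product end of the path. For the whole step the calculation finds a reaction energy in electronic energy between the minima at the two ends of the path at B3LYP-D3(BJ)/def2-SVP in the gas phase that comes to -37.1 kcal/mol.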